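`FC(F)[C:9]#[N+:8][S-:1].CO[C:6]1=[CH:2]CCCC1=O>>CO[C@@:6]12C(=O)CCC[C@@H:2]1[C:9](C(F)F)=[N:8][S:1]2`

`FC(F)[C:9]#[N+:8][S-:1].C[C:6]1=[CH:2]CCCC1=O>>C[C@:6]12C(=O)CCC[C@H:2]1[C:9](C(F)F)=[N:8][S:1]2`

The pair shown is made of two reactions of a single class: from left to right as drawn, a 1,3-dipolar cycloaddition of a nitrile sulfide to an alkene each time.

Same in both the methoxy member and the methyl member: the left-hand side holds two separate molecules, and one of them is the identical nitrile sulfide, with the atoms S1, N8 and C9 in a row, a difluoromethyl group on C9, a positive formal charge on N8 and a negative one on S1. The other molecule is a six-membered carbon ring with a ketone in it. Its ring double bond joins C2 to C6, C2 carries one hydrogen, and C6 is bonded to the carbonyl carbon.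

The right-hand side is one neutral molecule. A new five-membered ring made of S1, N8, C9, C2 and C6 is fused to the six-membered ring along C2-C6. Two bonds stand on the right that the left-hand side lacks: C9-C2 forms and S1-C6 forms. No bond is gone outright, but C2-C6 drops to a single bond, and C9-N8, triple on the left, is double on the right.

The one changed group sits on C6: a methoxy group, bonded through its oxygen, in the methoxy member, and a methyl group in the methyl member. It stands directly on an atom whose bonds change, on both sides. On the left, C6 is a carbon of the ring double bond. On the right, C6 bears S1, C2, the carbonyl carbon and the group.

Lower means further towards the negative; at 1.0 kcal/mol or less apart, two reaction energies are too close to call; neither the kind of energy nor the medium changes: each number is an electronic reaction energy in the gas phase; the same structures, those optimised at B3LYP-D3(BJ)/def2-SVP, are used at both levels; a reaction energy is, for both members, the difference between the separate, relaxed molecules of the two sides, left-hand side subtracted from right-hand side.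

At B3LYP-D3(BJ)/def2-SVP the methoxy member shows a reaction energy of -48.2 kcal/mol, the methyl member one of -48.5 kcal/mol; with a difference of 0.3 kcal/mol no lower member is named.

At ωB97M-V/def2-TZVP the reaction energy of the methoxy member is -55.3 kcal/mol and that of the methyl member -56.6 kcal/mol; the difference comes to 1.3 kcal/mol, and the lower value belongs to the methyl member.

The methyl member's reaction energy less the methoxy member's equals the energy of an exchange on paper, in which the methyl member's reaction runs forwards and the methoxy member's backwards.

From B3LYP-D3(BJ)/def2-SVP to ωB97M-V/def2-TZVP, -7.1 kcal/mol is the shift of the methoxy member's reaction energy and -8.1 kcal/mol that of the methyl member's; the difference between the two changes by 1.0 kcal/mol, from -0.3 kcal/mol to -1.3 kcal/mol.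

In this class, where 1,131 pairs of 621 reactions are counted, the median sizes are 7.4 kcal/mol for the shift of a reaction energy and 0.5 kcal/mol for the change of a difference; in eight pairs out of ten the change stays at 1.1 kcal/mol or less; a lower member can be named at B3LYP-D3(BJ)/def2-SVP in 879 pairs: at ωB97M-V/def2-TZVP the same member is lower in 798, the other in none, and the call is too close in 81; this pair was itself counted.

For a pair of the class that was not counted, estimate the difference at ωB97M-V/def2-TZVP by the one at B3LYP-D3(BJ)/def2-SVP; eight times out of ten the two lie within 1.1 kcal/mol; in 798 of the 879 ranked pairs the lower member stays the same; for a single reaction energy the median shift is 7.4 kcal/mol, two times the difference's 0.5 kcal/mol or more; whether either level is right in itself, these counts do not say.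

Carried over unchanged, this pair's difference would be off by 1.0 kcal/mol, within the 1.1 kcal/mol allowed; no ranking can be given at B3LYP-D3(BJ)/def2-SVP; at ωB97M-V/def2-TZVP the methyl member is the lower.

How often such an estimate holds was counted on some computed cases of the class; for further cases it may hold less often.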